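`C/C(c1cccnc1)=[C:4]1/[CH2:1][C:8](=O)[O:6]1`

The bonds to account for are C1-C8 and O6-C4, both broken, in this reaction: `C/C(c1cccnc1)=[C:4]1/[CH2:1][C:8](=O)[O:6]1>>CC(c1cccnc1)=[C:4]=[CH2:1].O=[C:8]=[O:6]`. As drawn, from left to right, this step is a loss of carbon dioxide from a 4-alkylidene beta-lactone to an allene. Left side first: one molecule, built on a four-membered ring whose members run C4, C1, C8, O6. C4 has no hydrogen; it has single bonds to C1 and O6, plus a double bond out of the ring to a carbon bearing a methyl group and a pyridine ring, which is bonded through the carbon meta to its nitrogen. C1 is a methylene carbon between C4 and C8. C8 is the carbonyl carbon, with a doubly bonded oxygen outside the ring and a single bond to O6. Right side: two separate molecules. One is the allene `[CH2:1]=[C:4]=C(C)c1cccnc1`, with C4 at its centre, doubly bonded to the carbon bearing the methyl group and the pyridine ring, and to C1, now a methylene end. The other is carbon dioxide, `O=[C:8]=[O:6]`, made up of C8, O6 and the carbonyl oxygen. Note for later: C1-C4 rises to a double bond, and C8-O6 rises to a double bond. Both levels are run on one set of geometries, from B3LYP-D3(BJ)/def2-SVP; all energies are electronic energies in the gas phase; by reaction energy is meant the difference between the separate, relaxed molecules of the two sides. At B3LYP-D3(BJ)/def2-SVP this step's reaction energy is 0.4 kcal/mol; at B3LYP-D3(BJ)/def2-TZVP it is -5.7 kcal/mol; that is a shift of -6.1 kcal/mol; the reaction energy's sign turns between the two levels. Over 60 counted steps of this class, the same change of level shifts the reaction energy by -6.2 kcal/mol in the median, by -7.3 kcal/mol to -5.8 kcal/mol in eight of ten; this step is among those counted and lies inside that span. With a further step of this class in hand, take 6.2 kcal/mol off its reaction energy at B3LYP-D3(BJ)/def2-SVP to estimate the one at B3LYP-D3(BJ)/def2-TZVP, usually to within 1.1 kcal/mol, that span's farthest reach from its median; such a margin covers the move from one level to the other and says nothing of the error left at the second. Worked on this step, 0.4 kcal/mol less 6.2 kcal/mol makes -5.8 kcal/mol; the calculation at B3LYP-D3(BJ)/def2-TZVP has -5.7 kcal/mol, a gap of 0.1 kcal/mol, inside the margin.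

How often such an estimate holds was counted on some computed cases of the class; for further cases it may hold less often.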